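`Br[C:7]#[N+:4][O-:6].COC[C:1](C)=[S:3]`

Five atoms make up the ring in which the bonds change, C7, N4 and O6 from one molecule and C1 and S3 from the other: `Br[C:7]#[N+:4][O-:6].COC[C:1](C)=[S:3]>>COC[C@:1]1(C)[O:6][N:4]=[C:7](Br)[S:3]1`. The step drawn here, read from left to right, is a 1,3-dipolar cycloaddition of a nitrile oxide to a thiocarbonyl group. In `[O-:6][N+:4]#[C:7]Br`, C7 carries the bromine and is joined to N4, and N4 carries O6. In `COC[C:1](C)=[S:3]`, C1 is doubly bonded to S3 and carries a methyl group and a methoxymethyl group. Two bonds form, C7-S3 and O6-C1. S3-C1 drops to a single bond, and C7-N4 is drawn triple on the left and double on the right. The product, `COC[C@]1(C)ON=C(Br)S1`, holds a five-membered ring.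

How high is the barrier on the way to that ring? And which number deserves the name, when one saddle point can be quoted in several kinds of energy and from more than one starting point? The level is ωB97M-V/def2-TZVP//B3LYP-D3(BJ)/def2-SVP in the gas phase and the energies are given in electronic energy, unless something else is named; a barrier is counted from the separated molecules. On this convention the step has a barrier in electronic energy above the separated molecules at ωB97M-V/def2-TZVP//B3LYP-D3(BJ)/def2-SVP in the gas phase that comes to 3.0 kcal/mol.

The next kind of energy brings in the vibrations at their zero point, and the step then shows a barrier in electronic energy with zero-point energy above the separated molecules at ωB97M-V/def2-TZVP//B3LYP-D3(BJ)/def2-SVP in the gas phase that comes to 3.5 kcal/mol. The enthalpy of activation is the difference in enthalpy between the saddle point and the starting point of the count. Its value here is a barrier in enthalpy above the separated molecules at ωB97M-V/def2-TZVP//B3LYP-D3(BJ)/def2-SVP in the gas phase that comes to 3.0 kcal/mol. The free energy comes next, with a barrier in free energy (harmonic, 1 atm) above the separated molecules at ωB97M-V/def2-TZVP//B3LYP-D3(BJ)/def2-SVP in the gas phase that comes to 15.0 kcal/mol. Going from electronic energy to free energy (harmonic, 1 atm) at B3LYP-D3(BJ)/def2-SVP in the gas phase raises the barrier, counted from the separated molecules, by 12.0 kcal/mol. The treatment of the low modes is the following choice, and it gives a barrier in free energy (low modes after Grimme, 1 atm) above the separated molecules at ωB97M-V/def2-TZVP//B3LYP-D3(BJ)/def2-SVP in the gas phase that comes to 15.4 kcal/mol. The standard state is the remaining choice. On the harmonic treatment it leads to a barrier in free energy (harmonic, 1 M) above the separated molecules at ωB97M-V/def2-TZVP//B3LYP-D3(BJ)/def2-SVP in the gas phase that comes to 13.1 kcal/mol. With the low modes after Grimme the value is a barrier in free energy (low modes after Grimme, 1 M) above the separated molecules at ωB97M-V/def2-TZVP//B3LYP-D3(BJ)/def2-SVP in the gas phase that comes to 13.5 kcal/mol.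

From where is the barrier counted? The two partners also form a complex, a minimum at the reactant end of the path, and this minimum serves as a second zero. The same saddle point then stands at a barrier in electronic energy above the complex of the two partners at ωB97M-V/def2-TZVP//B3LYP-D3(BJ)/def2-SVP in the gas phase that comes to 8.1 kcal/mol. In free energy this zero gives a barrier in free energy (low modes after Grimme, 1 atm) above the complex of the two partners at ωB97M-V/def2-TZVP//B3LYP-D3(BJ)/def2-SVP in the gas phase that comes to 9.5 kcal/mol. Counted from the complex of the two partners the barrier in electronic energy at B3LYP-D3(BJ)/def2-SVP in the gas phase is 7.2 kcal/mol higher than counted from the separated molecules. Keep basis-set superposition in mind: with a double-zeta basis, partners that sit close use each other's basis functions, so the complex and the saddle point both come out a few kcal/mol too low relative to the separated molecules.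

The path ends at the ring. The step has a -48.6 kcal/mol reaction energy in electronic energy between the minima at the two ends of the path at ωB97M-V/def2-TZVP//B3LYP-D3(BJ)/def2-SVP in the gas phase. The path shows a -39.0 kcal/mol reaction energy in electronic energy between the minima at the two ends of the path at B3LYP-D3(BJ)/def2-SVP in the gas phase.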